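In `CC(C)[C:7]#[CH:9].C[S:6][OH:8]>>CC(C)[C:7](=[CH2:9])[S@@:6](C)=[O:8]`, C9-H8 forms, C7-S6 forms and O8-H8 breaks: H8 passes from O8 of one molecule to C9 of the other, and S6 joins C7. The molecule with the triple bond is isopropylacetylene, an alkyne in which C7 bears the isopropyl group and C9 bears one hydrogen. The other molecule is methanesulfenic acid, in which S6 bears a methyl group and a single bond to O8, and O8 bears H8. The bond C9-C7, drawn triple in the alkyne, is drawn double in the product. In that product C9 is a terminal methylene carbon with two hydrogens, C7 bears the sulfur beside its isopropyl group, and S6 bears C7 and the methyl group, with its link to O8 now drawn as a double bond, which makes the product a sulfoxide.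

We have computed 38 reactions of this reaction's class ourselves and counted them into a card (a summary in numbers, counted over reactions of one class); as drawn, each of them is a syn addition of a sulfenic acid to an alkyne over five centres, giving the vinyl sulfoxide; all of them pair ethyne or a terminal alkyne with methanesulfenic acid or another sulfenic acid; each holds 5 to 9 non-hydrogen atoms in all. Among the card's reactions the group on the triple bond and the group on the sulfur of a sulfenic acid change. The level is ωB97M-V/def2-TZVP//B3LYP-D3(BJ)/def2-SVP in the gas phase, the energies are electronic, and a barrier counts from the separated molecules. The barriers on the card centre on a median of 13.2 kcal/mol and, for eight of ten, stay between 8.6 kcal/mol and 15.7 kcal/mol. The card's test on itself: each member is left out in turn and given the median of the others; the mean absolute error is 1.9 kcal/mol, and 61% of the estimates lie within two kcal/mol. Without this reaction in the count the card's median, its estimate, is 13.2 kcal/mol. The barrier that the calculation finds for this reaction is 12.6 kcal/mol. Among the card's barriers this one lies inside the span that holds eight of ten. The estimate missed by 0.6 kcal/mol, too high; that is smaller than the card's mean error of 1.9 kcal/mol. At the saddle point, eight of ten of the card's reactions show C9-H8 at 1.43 Å to 1.59 Å; estimate 1.46 Å, calculation 1.45 Å; eight of ten of the card's reactions show C7-S6 at 2.32 Å to 2.42 Å; estimate 2.38 Å, calculation 2.39 Å; eight of ten of the card's reactions show O8-H8 at 1.08 Å to 1.17 Å; estimate 1.15 Å, calculation 1.16 Å.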